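`CC[C:7](=[O:3])/[C:4](C(F)F)=[C:2](/C)[O:1][SiH:6](C)C>>CC/[C:7]([O:3][SiH:6](C)C)=[C:4](\C(F)F)[C:2](C)=[O:1]`

`CC[C:7](=[O:3])/[C:4](C(F)(F)F)=[C:2](/C)[O:1][SiH:6](C)C>>CC/[C:7]([O:3][SiH:6](C)C)=[C:4](\C(F)(F)F)[C:2](C)=[O:1]`

Read from left to right, both reactions drawn here are of one class: each is a 1,5-shift of a silyl group between the two oxygens of a silyl enol ether of a 1,3-dicarbonyl compound.

One group separates the two drawings: the group on C4. The difluoromethyl member has there a carbon bearing two fluorines and a hydrogen, and the trifluoromethyl member has a carbon bearing three fluorines. The rest of the two reactants is the same. Each reactant is an open chain with an ethyl ketone at one end, where C7 is double-bonded to O3. C7 is joined to C4, and C4 is double-bonded to C2. C2 carries a methyl group and O1, and O1 carries the silicon, Si6, which bears one hydrogen and two methyl groups.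

In both members O3-Si6 forms and O1-Si6 breaks, which hands the silyl group from one oxygen to the other. Along the chain between the two oxygens the drawn bonds change in the same step: C7-C4 rises to a double bond, C2-O1 rises to a double bond, O3-C7 drops to a single bond and C4-C2 drops to a single bond.

The changed group sits on C4, the middle carbon of that chain. C4 is bonded to C2 and C7, each of which carries one of the two oxygens, so C4 stands two bonds from O1 and two from O3. Each product is again a silyl enol ether, now with the silicon on O3, at the carbon bearing the ethyl group, while C2 and O1 have become the carbonyl of an acetyl group on C4.

Both members' barriers are counted from the reactant at its lowest located minimum; every barrier below is an electronic energy at B3LYP-D3(BJ)/def2-SVP; one set of geometries, from the gas phase, serves both media; gaps of 1.0 kcal/mol or less are left uncalled.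

For the difluoromethyl member the barrier in the gas phase is 5.7 kcal/mol, for the trifluoromethyl member it is 5.4 kcal/mol; the gap, 0.3 kcal/mol, is too close to call.

In a conductor-like polarizable continuum model of toluene the barrier is 6.5 kcal/mol for the difluoromethyl member and 5.1 kcal/mol for the trifluoromethyl member; between the two lies a gap of 1.4 kcal/mol, the trifluoromethyl member being the lower.

Between the gas phase and the conductor-like model of toluene the two barriers move by +0.8 kcal/mol (the difluoromethyl member) and -0.3 kcal/mol (the trifluoromethyl member); the gap between the two, counted as the trifluoromethyl member's barrier less the difluoromethyl member's, changes from -0.3 kcal/mol to -1.4 kcal/mol, by 1.1 kcal/mol.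

With 42 pairs of 51 reactions of this class counted, by size, the median move is 0.5 kcal/mol for a barrier and 0.1 kcal/mol for a gap, and eight gaps of ten move by 0.4 kcal/mol or less; 16 of the pairs have a gap that is called in the gas phase: in the conductor-like model of toluene the order is kept in 14 of these, turned round in none and too close to call in 2; this pair is among those counted.

When a further pair of the class is taken up, the gap in the conductor-like model of toluene is usually found within 0.4 kcal/mol of the gap in the gas phase; a single barrier is another matter: its median move, 0.5 kcal/mol, is at least twice the gap's, 0.1 kcal/mol; how true the continuum model is lies outside these numbers.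

Here the gap moves by 1.1 kcal/mol and so lies beyond the 0.4 kcal/mol that eight of ten keep; too close to call in the gas phase, the pair's order is called in the conductor-like model of toluene: the trifluoromethyl member has the lower barrier.

How often such an estimate holds was counted on some computed cases of the class; for further cases it may hold less often.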